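The first structure, `CC(C)(N)CC=O`, is an open-chain aldehyde that also carries a primary amino group. With labels it is written `C[C:9](C)([NH2:7])[CH2:5][CH:8]=[O:1]`. The carbon C9 bears no hydrogen: its four neighbours are two methyl groups, the amino nitrogen N7 and the methylene carbon C5. C5 is bonded on its other side to the aldehyde carbon C8, and C8 holds the oxygen O1 by a double bond and bears one hydrogen. The atoms N7, C9, C5 and C8 stand in a row joined by three single bonds. The drawing has no ring and no formal charge.

One atom, one label, from the first structure to the last: that is our bookkeeping. Among like atoms of a molecule the calculations do not say which one carries a label on. From the first structure to the last, by the labels: N7-C8 and C9-O1 are there at the end and were not at the start; C9-N7 was there at the start and is not at the end; C5-C8 breaks and forms again on the way.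

Which bonds change in each of the two steps, and what molecules does each step give? How far has each changing bond come at its saddle point, and how high does each saddle point lie?

In step 1 N7-C8 forms and C5-C8 and C9-N7 break. The reacting atoms N7, C8, C5 and C9 form a ring of four atoms at the saddle point. Where C5-C8 breaks and C9-N7 breaks, the skeleton divides into two molecules. One of them is `C=C(C)C`, with labels `C[C:9](C)=[CH2:5]`. In it C9 holds its two methyl groups and C5, and C9-C5 rises to a double bond. The second molecule is `NC=O`, with labels `[O:1]=[CH:8][NH2:7]`. Here N7-C8 is the new bond: the amino group sits on the carbonyl carbon, which is drawn with its double bond to O1 and with one hydrogen, and the aldehyde of the reactant has become an amide. C5 has two hydrogens, N7 two and C8 one on both sides of this step. How high is the saddle point that belongs to these two sides?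

A barrier counts from the side before its step, each molecule optimised on its own; all energies are electronic energies, without zero-point or thermal corrections, at B3LYP-D3/TZVP in the gas phase. A trained classifier tied each saddle point to its reaction in the RGD1 data set, which reports no path followed from any of them at a DFT level; the energies, at B3LYP-D3/TZVP, are the set's own; bond orders and charges are ours, at B3LYP-D3(BJ)/def2-SVP on its geometries.

The computed result is a barrier of 52.3 kcal/mol for step 1. Beside it stands a reaction energy of 0.5 kcal/mol for step 1. How far has each bond of the four-atom ring come in that one picture? The optimised saddle point has 1.55 Å for N7-C8 and 1.77 Å for C5-C8 and 2.06 Å for C9-N7 at the saddle point of step 1. In what follows, by bond order is meant the Wiberg bond order in the IAO basis, by charge the IAO charge, at B3LYP-D3(BJ)/def2-SVP on the data set's geometries. The forming bond shows an N7-C8 bond order of 0.83 at the saddle point of step 1, and the two breaking bonds show a C5-C8 bond order of 0.63 and a C9-N7 bond order of 0.37. The remaining bond of the four-atom ring has a C9-C5 bond order of 1.21.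

The second step takes the two molecules `[CH2:5]=[C:9](C)C` and `[NH2:7][CH:8]=[O:1]` as its reactant side. In step 2 C5-C8 and C9-O1 form. The methylene carbon C5 of the alkene bonds to the carbonyl carbon C8, and the dimethyl-bearing carbon C9 bonds to the carbonyl oxygen O1. The reacting atoms C5, C8, O1 and C9 form a ring of four atoms at the saddle point. The product side is one molecule, `CC1(C)CC(N)O1`, with labels `C[C:9]1(C)[O:1][CH:8]([NH2:7])[CH2:5]1`. A four-membered ring has closed, made of three carbons and one oxygen as drawn: an oxetane. In the product C9-C5 drops to a single bond, and C8-O1 drops to a single bond. C9 is a ring atom with two methyl groups, C5 is the ring methylene, and C8 is a ring atom with one hydrogen and the amino group. The amino group is a substituent of the ring and not a member of it. The hydrogen counts on C5 and C8 are alike on both sides of this step.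

The ring closure carries a barrier of 53.9 kcal/mol for step 2. Its two sides are set apart by a reaction energy of 8.9 kcal/mol for step 2. The back reaction, the opening of the oxetane into alkene and amide, has a reverse barrier of 45.1 kcal/mol for step 2. Which of the two new bonds has come further at this saddle point? The optimised structure has 1.96 Å for C5-C8 and 2.01 Å for C9-O1 at the saddle point of step 2. The two forming bonds show a C5-C8 bond order of 0.48 and a C9-O1 bond order of 0.33. The two remaining bonds of the four-atom ring show a C9-C5 bond order of 1.22 and a C8-O1 bond order of 1.20.

What does the energy profile look like when the two entries are laid end to end? No number here says that a molecule would take this road. Each step stands in the data set as an entry of its own, and we have laid them end to end: one entry's product side is the next entry's reactant side, and its energies in the two entries agree within 0.05 kcal/mol. At the joint the profile has the products of step 1 lying 0.5 kcal/mol above the starting molecule. On the two measures of height: the largest barrier is step 2's, 53.9 kcal/mol; the largest rise, 54.4 kcal/mol, runs from the starting molecule to step 2's saddle point; both end at that saddle point: judged by electronic energy, no step of this chain is called the slowest. As to the top of the profile, the saddle point of step 2, 54.4 kcal/mol above the starting molecule, is the highest point of this chain. Counted as a rise, the largest rise of this chain, 54.4 kcal/mol, runs from the starting molecule to the saddle point of step 2. As to the oxetane, the end of this chain lies 9.4 kcal/mol above the starting molecule. For the pair of molecules at the joint, from the products of step 1 it is 51.8 kcal/mol back over step 1's saddle point and 53.9 kcal/mol on over step 2's: the way back is the lower one. In the bookkeeping of heights, the saddle point of step 2 lies 54.4 kcal/mol above the starting molecule: the products of step 1 lie 0.5 kcal/mol above the starting molecule, and step 2's barrier of 53.9 kcal/mol comes on top of that.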